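I begin with what the forecaster could see. It could see two structures, the bonds that change, the level and the medium. It could see no number from the calculation. I look at the drawing first: `CCOc1ccc[c:2]([N+:3]#[C-:1])c1>>CCOc1ccc[c:2]([C:1]#[N:3])c1`.

The step drawn here, read from left to right, is a rearrangement of an isocyanide to a nitrile.

I read the left side. C2 is a ring carbon. It is bonded to N3, and N3 is bonded to the terminal atom C1. N3 carries a formal positive charge and C1 a formal negative one. An ethoxy group stands on the ring, meta to C2. Now the right side. C2 is bonded to C1, and C1 is bonded to N3. The bond C2-C1 forms. The bond C2-N3 breaks. I commit to that much from the drawing.

The forecaster pictured C2 bridging C1 and N3 at the transition state. It reasoned that the strong bond to N3 would have to loosen while the bond to C1 was still developing. It expected this to be the main cost of the climb. It expected the ring to ease that cost by spreading partial positive character away from C2. It expected the ethoxy group to leave the barrier where the bare ring would put it, since that group stands meta to C2. From these steps the forecaster guessed one value for the barrier.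

Next the forecaster pictured C2 roughly equidistant from C1 and N3. It expected C2 to stay slightly closer to N3, since the breaking bond should still be partly intact. The forecaster guessed a length for each of the two bonds from that picture. It reasoned that such an even bridge should make the transition state central.

Now I turn to the calculation. The shape of the path comes first. The path runs in one stage.

How high is the climb? Barriers are counted from the reactant at its lowest located minimum; unless something else is named they are given in electronic energy with zero-point energy, in the gas phase, at ωB97M-V/def2-TZVP//B3LYP-D3(BJ)/def2-SVP. The calculation gives a 36.7 kcal/mol barrier in electronic energy with zero-point energy above the reactant at its lowest located minimum at ωB97M-V/def2-TZVP//B3LYP-D3(BJ)/def2-SVP in the gas phase. The blind forecast of 37.0 kcal/mol for the barrier in electronic energy with zero-point energy above the reactant at its lowest located minimum at ωB97M-V/def2-TZVP//B3LYP-D3(BJ)/def2-SVP in the gas phase was 0.3 kcal/mol too high, which counts as a hit. For the step as drawn, I then have a -19.3 kcal/mol reaction energy in electronic energy with zero-point energy between the separate, relaxed molecules of the two sides at ωB97M-V/def2-TZVP//B3LYP-D3(BJ)/def2-SVP in the gas phase.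

I take the breaking bond next. I read C2-N3 at 1.38 Å at the reactant end of the path. Across the saddle point I find C2-N3 at 1.79 Å at the transition state. The forecast of 1.75 Å for C2-N3 was 0.04 Å too short, which counts as a hit.

Now the forming bond. I read C2-C1 at 1.44 Å at the product end of the path. The optimised saddle point has C2-C1 at 1.64 Å at the transition state. The forecast of 1.85 Å for C2-C1 was 0.21 Å too long.

What moves at the saddle point? The computed structure has a single imaginary frequency of 393i cm-1. C2-C1 makes up 19% of the stretching of the two forming and breaking bonds in the imaginary mode. C2-N3 makes up 81% of the stretching of the two forming and breaking bonds in the imaginary mode.

I need a measure for the electrons now. By bond order is meant the Wiberg bond order in the IAO basis, by charge the IAO charge, at B3LYP-D3(BJ)/def2-SVP. I start with the atom that lets go of the ring. I note N3 with a charge of -0.10 e at the reactant end of the path. The saddle point then shows N3 with a charge of -0.18 e at the transition state. The terminal atom is next. I note C1 with a charge of -0.08 e at the reactant end of the path. The saddle point then shows C1 with a charge of -0.07 e at the transition state.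

How far have the two bonds come? The saddle point carries C2-C1 with a bond order of 0.69 and C2-N3 with a bond order of 0.44. C2-C1 stands at 62% of its change in bond order. C2-N3 stands at 60% of its change in bond order. The two forming and breaking bonds have made 61% of their change in bond order on average. I also note a synchronicity of 0.98 at the transition state.

The look of the transition state is my last question. The blind forecast that the transition state would be central does not hold: this is a late transition state.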